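The drawing `CN1CC[C@@H](N(C)C(=O)N2CC[C@H:3]([N:2]([CH3:1])[C:5]([c:4]3sc(-c4ccc(S(C)(=O)=O)cc4)c[cH:7]3)=[O:6])C2)C1`, molecule A, opens at a pyrrolidine with a methyl on its nitrogen. A urea carbonyl links that ring to a second pyrrolidine, whose ring carbon C3 carries N2. N2 also holds the methyl carbon C1 and the carbonyl carbon C5, and C5 holds O6 and C4 of a thiophene. The far end of that thiophene bears a phenyl ring with a methylsulfonyl group.

The drawing `COc1ccc([C@@H:8](C(=O)[NH:13]c2ccc(C(C)(C)C)cc2)[N:14]([C:10]([c:9]2ccco2)=[O:12])[CH3:11])cc1`, molecule B, opens at a methoxyphenyl ring attached to C8. C8 also holds N14 and a second amide carbonyl, whose nitrogen bears H13 and a phenyl ring with a tertiary butyl group. N14 carries the methyl carbon C11 and the carbonyl carbon C10, and C10 holds O12 and C9 of a furan.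

In each the step is a rotation around the bond from carbon to nitrogen in a tertiary amide. At the moving part, both drawings show a methyl on the nitrogen and a five-membered aromatic ring on the carbonyl carbon. A neural network potential named OrbMol v2 supplied both energies and geometries. The drawings part at the remaining nitrogen substituent, a ring carbon in molecule A and an open-chain carbon in molecule B, and at the ring heteroatom, sulfur against oxygen. Only molecule B carries an amide hydrogen, H13, on the chain beside its moving part. These molecules differ in more than the groups beside the axis.

Following molecule A, the first reading concerns the substituents on N2 as they travel around the axis. C3 and C1 of molecule A trade places: C3 is on the side of O6 at the start, C1 at the end. At the transition state the dihedral angle O6-C5-N2-C3 of molecule A comes to 64°; it is about 5° at the start and about 160° at the end, and the torsion O6-C5-N2-C1 of molecule A goes from about -155° at the start to -67° at the transition state and to about -5° at the end. At the saddle point C3 and C1 of molecule A straddle the carbonyl plane and lean toward O6. The next readings are the axis itself and the geometry at its nitrogen. C5-N2 of molecule A reads 1.44 Å in the transition structure, against 1.37 Å at the start and 1.36 Å at the end, and the total of the bond angles around N2 of molecule A reads about 335° at the saddle, against 358° at the start and 358° at the end. C5-O6 of molecule A goes from 1.22 Å at the start to 1.21 Å at the transition state and to 1.22 Å at the end. A turn about C5-C4 of molecule A comes with the motion. The twist about C5-C4 (zero when flat) of molecule A is about 30° at the start, about 0° at the saddle and about 40° at the end.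

The zero is the starting minimum, with gas-phase electronic energy. The computation returns a 10.1 kcal/mol barrier for molecule A. Each barrier comes from one starting conformer only. End minus start of molecule A is 0.9 kcal/mol, too little to call one the lower. OrbMol v2 approximates ωB97M-V/def2-TZVPD.

Molecule B gets the same inventory, with one addition that its drawing offers: the path from H13 to O12. C8 and C11 of molecule B trade places: C8 is on the side of O12 at the start, C11 at the end. C10-N14 of molecule B moves from 1.36 Å through 1.42 Å in the transition structure to 1.36 Å. At the transition state the contact H13···O12 of molecule B comes to 2.0 Å; it is 2.1 Å at the start and 3.3 Å at the end. The group joined through C10-C9 of molecule B turns as well. Each molecule has a single located transition state here, and more may exist. The calculation for this drawing gives a climb of 16.0 kcal/mol to the saddle point for molecule B. The end of molecule B lies 4.1 kcal/mol above the start. Which molecule faces the taller climb? The barrier of molecule B is 5.9 kcal/mol higher than that of molecule A.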